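`C[C:8]#[N+:6][CH2-:7].COC(=O)C[C:4]#[C:2]C`

Two bonds have to be made, C8-C2 and C7-C4, and the drawing breaks none: `C[C:8]#[N+:6][CH2-:7].COC(=O)C[C:4]#[C:2]C>>COC(=O)C[C:4]1=[C:2](C)[C:8](C)=[N:6][CH2:7]1`. As drawn, from left to right, this step is a 1,3-dipolar cycloaddition of a nitrile ylide to an alkyne. Take nothing on trust here; read the atoms one at a time. In the nitrile ylide `C[C:8]#[N+:6][CH2-:7]` the methylene carbon C7 is bonded to N6, N6 is bonded to C8, and C8 carries a methyl group. N6 bears a formal positive charge and C7 a formal negative one. In the alkyne `COC(=O)C[C:4]#[C:2]C` C2 carries a methyl group, C4 carries a methylene group, and that methylene is joined to the ester group. C2-C4 is drawn as a triple bond on the left and as a double bond on the right, and so is C8-N6. The molecule on the right holds a five-membered ring and no formal charge. The drawing joins the two methyl-bearing carbons, C8 and C2, and it joins the methylene carbon C7 to C4. The ester group stands outside that ring, one methylene away from C4, and none of its bonds is drawn as changing.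

Three things remain open: where the transition state lies, how high it stands, and how far the bond changes have come there. Before any number, the terms. Barriers are counted from the complex of the two partners; unless something else is named they are given in electronic energy, in the gas phase, at B3LYP-D3(BJ)/def2-SVP. By bond order is meant the Wiberg bond order in the IAO basis.

Where does the transition state lie? 28% of the stretch of the path in which the bonds change lies before the transition state. Read the atoms C8, C2, C7 and C4 at that point: 28% of the way along the stretch of the path in which the bonds change the electronic energy at B3LYP-D3(BJ)/def2-SVP in the gas phase lies 15.3 kcal/mol above the complex of the two partners; C8-C2 measures 2.46 Å (bond order 0.19), C7-C4 measures 2.53 Å (0.19). How high is that barrier? The climb comes out as a barrier of 15.3 kcal/mol in electronic energy above the complex of the two partners at B3LYP-D3(BJ)/def2-SVP in the gas phase. Beside it stands a barrier of 15.7 kcal/mol in electronic energy above the complex of the two partners at ωB97M-V/def2-TZVP//B3LYP-D3(BJ)/def2-SVP in the gas phase. How far have the bond changes come at that saddle point? Judged by how far the bond changes have come at the transition state, 18% on average (under 40% early, over 60% late), the transition state is early; the per cent of the stretch says where it lies on the way, which is another measure. The path runs in one stage.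

The same four atoms deserve a second look. What do C8-C2 and C7-C4 measure at a point beyond the saddle point? 74% of the way along the stretch of the path in which the bonds change the electronic energy at B3LYP-D3(BJ)/def2-SVP in the gas phase lies 23.7 kcal/mol below the complex of the two partners; C8-C2 measures 1.95 Å (bond order 0.78), C7-C4 measures 1.86 Å (0.82). The path goes on beyond the point at 74% of that stretch: the energy there is still 62.3 kcal/mol above the minimum at the product end of the path. The calculation gives a reaction energy of -86.0 kcal/mol in electronic energy between the minima at the two ends of the path at B3LYP-D3(BJ)/def2-SVP in the gas phase.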